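`C1CC1[CH2:3][OH:1].FC[CH:6]=[O:9]`

Let us start with what stands on the board. C3 bears a cyclopropyl ring, the oxygen O1 and the hydrogen H3, and H1 sits on O1. In the second molecule the carbonyl carbon C6 carries a fluoromethyl group and is double-bonded to O9. Written out with its labels, the step is `C1CC1[CH2:3][OH:1].FC[CH:6]=[O:9]>>C1CC1[CH:3]=[O:1].FC[CH2:6][OH:9]`.

The step drawn here, read from left to right, is an uncatalysed transfer of two hydrogens from an alcohol to a carbonyl group.

Reading the two sides of the arrow, we see H3 move from C3 to C6 and H1 move from O1 to O9. So H3-C6 and H1-O9 form, while H3-C3 and O1-H1 break. In the drawing, C3-O1 rises to a double bond and C6-O9 drops to a single bond.

What would one expect from the structures alone? The forecaster reasoned that both hydrogens would travel through a single cyclic arrangement, so the path should pass one transition state with no intermediate on either side. The forecaster argued that the cyclopropyl group should stabilise the positive charge building on C3, and that the fluoromethyl group should make C6 a better hydride acceptor. It also expected O9 to be a somewhat weaker base, which would slow the proton side slightly. The forecaster judged that a cyclic transfer with no metal or acid at the carbonyl group should still be intrinsically costly. The forecaster assumed that H1 would already be in contact with O9 in the complex, so it expected H1-O9 to change ahead of O1-H1. The forecaster reasoned that making and breaking would be balanced on both hydrogens, so the transition state should lie centrally.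

Now we turn to the calculation. Throughout, the level is B3LYP-D3(BJ)/def2-SVP in the gas phase, the energies are given in electronic energy and a barrier is counted from the complex of the two partners, unless something else is named. By bond order is meant the Wiberg bond order in the IAO basis.

We keep our eyes on H3 and H1 and on the four bonds they share.

Once 2% of the stretch of the path in which the bonds change lies behind, the electronic energy at B3LYP-D3(BJ)/def2-SVP in the gas phase has come to 11.8 kcal/mol above the complex of the two partners; H3-C6 measures 1.84 Å (bond order 0.07), H1-O9 measures 1.71 Å (0.09), H3-C3 measures 1.11 Å (0.87), O1-H1 measures 0.98 Å (0.78).

How high is the climb? The calculation gives a 31.5 kcal/mol barrier in electronic energy above the complex of the two partners at ωB97M-V/def2-TZVP//B3LYP-D3(BJ)/def2-SVP in the gas phase. Beside it on the board we write a 26.1 kcal/mol barrier in electronic energy above the complex of the two partners at B3LYP-D3(BJ)/def2-SVP in the gas phase. The blind forecast of 38.0 kcal/mol for the barrier in electronic energy above the complex of the two partners at B3LYP-D3(BJ)/def2-SVP in the gas phase turned out 11.9 kcal/mol too high.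

Where on the path does the transition state lie? The blind forecast that the transition state would be central holds: early or late is judged here by the bond orders: on average the four forming and breaking bonds have come 47% of their way at the transition state (early under 40%, late over 60%), which makes it central; the place on the way, in per cent of the stretch, is a second measure.

Do H3-C3 and O1-H1 move as a pair? Along the path H3-C3 and O1-H1 change together. On the sequence at H1, the blind forecast that H1-O9 would change before O1-H1 along the path stays open: the calculation does not settle it.

We go back to H3 and H1 once more.

Once 50% of the stretch of the path in which the bonds change lies behind, the electronic energy at B3LYP-D3(BJ)/def2-SVP in the gas phase has come to 25.9 kcal/mol above the complex of the two partners; H3-C6 measures 1.30 Å (bond order 0.51), H1-O9 measures 1.21 Å (0.43), H3-C3 measures 1.37 Å (0.41), O1-H1 measures 1.18 Å (0.45).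

From the point at 50% of that stretch the energy has 32.5 kcal/mol yet to fall to the minimum at the product end of the path. The step as a whole carries a -6.6 kcal/mol reaction energy in electronic energy between the minima at the two ends of the path at B3LYP-D3(BJ)/def2-SVP in the gas phase.

How many stages does the path have? The blind forecast that the path would run in one stage holds: the path runs in one stage.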